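Only the drawn structures lay before the forecaster, together with the bonds that change, the level and the medium; no computed energy or length was in view. Drawn with labels, the reaction is `COc1ccc([C@@H](C)[C@@H]2[C@H](OC(C)=O)[C@@H](O)C[N@@H+:3]2[C@@:6](Oc2ccccc2)(OC(C)(C)C)[O-:5])cc1.[c:11]1(cccc[nH:1]1)=[O:2]>>c1([C@H]([C@@H]2[C@H](OC(C)=O)[C@H](C[N:3]2[C@@:6](OC(C)(C)C)([OH:5])Oc2ccccc2)O)C)ccc(cc1)OC.[c:11]1([OH:2])cccc[n:1]1`. What happens here is a proton relay via 2-pyridone that turns a zwitterionic tetrahedral adduct into the neutral one. In the substrate, N3 bears H3 and a formal positive charge. C6 is joined to N3, to O5 with a formal negative charge, to a phenoxy group and to a tert-butoxy group. The pyridone has H1 on N1 and O2 doubly bonded to C11. Two bonds form, O5-H1 and H3-O2, and two break, N3-H3 and N1-H1. In the products N3 is neutral, O5 is a hydroxyl oxygen on C6, and O2 carries the former H3.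

The forecaster reasoned that separated charges on nearby atoms would be very costly in the gas phase. Neutralising them should release a great deal of energy. Two short contacts alone should hold the reactants together. Only light atoms should move, and the partners should be preorganised. The forecaster inferred its figure for the barrier from these points. It judged the alkoxide at O5 to be the strongest driving partner, so N1-H1 should be stretched beyond a normal length. The carbonyl oxygen O2 should be a weaker base, and it should gain basicity as N1 gives up its proton. H3 was expected to stay nearer N3, with only moderate progress toward O2.

Behind both energies and geometries stands OrbMol v2, which is a neural network potential. The scale is gas-phase electronic energy, from the minimum on the reactant side; at the start of the path the molecules lie together as a single complex. The climb in this step comes out as a 6.5 kcal/mol barrier. The blind guess of 2.5 kcal/mol for the barrier was 4.0 kcal/mol too low. For the step as a whole the computation shows a 1.9 kcal/mol reaction energy from start to end of the path, where the products stay together as one complex. At this level and from this starting complex the step is slightly uphill, so the guess of a large release of energy did not hold. The start is one located arrangement of the partners, in one conformer, which need not be the lowest.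

Now the geometry. GFN2-xTB supplied the bond orders, of Wiberg's kind. The reactants show an N3-H3 length of 1.04 Å at the reactant end of the path and N1-H1 measuring 1.05 Å at the reactant end. The products show an O5-H1 length of 0.99 Å at the product end of the path and H3-O2 measuring 1.00 Å at the end of the path. The optimised transition state has an O5-H1 separation of 1.03 Å in the transition state and N3-H3 measuring 1.24 Å in the transition state. These two bonds carry a bond order of 0.71 for O5-H1 and a bond order of 0.49 for N3-H3. The two carbon-oxygen bonds at O5 and O2 come in with a bond order of 1.06 for C6-O5 and a bond order of 1.24 for O2-C11. Turning to the bond between N1 and H1, the transition state shows a bond order of 0.15 for N1-H1 with an N1-H1 distance of 1.60 Å in the transition state. The guess of 1.22 Å for N1-H1 was 0.38 Å too short. At the other oxygen, the same structure has a bond order of 0.39 for H3-O2 with H3-O2 of length 1.28 Å at the transition state. The guess of 1.38 Å for H3-O2 ended up 0.10 Å too long. The potential was built to copy ωB97M-V/def2-TZVPD. A correction fitted to DFT on similar steps lowered the energy of the saddle point by three tenths of a kcal/mol. The electronic energies hold no zero-point energy, and a hydrogen moves in this step. A hydrogen bond that is not drawn joins a hydroxyl hydrogen of the substrate to O2 at the start.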